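I start with the chain itself, `N[CH2:9][CH2:8][CH2:6][CH:7]=O`. The amino group sits on C9. The aldehyde oxygen sits on C7. Two methylene carbons, C8 and C6, stand between those two ends. I note that C9 is bonded to C8, C8 to C6, and C6 to C7. Both groups are therefore on the atoms that matter, and each path I have to consider joins those two ends.

I take path 1 now. Its reaction is `N[CH2:9][CH2:8][CH2:6][CH:7]=O>>N[CH2:9][CH:7]=O.[CH2:6]=[CH2:8]`. C9-C7 forms. C9-C8 breaks. C6-C7 breaks. C6-C8 rises to a double bond. That makes two bonds broken and one formed. The amino end and the aldehyde end stay in one fragment, `N[CH2:9][CH:7]=O`. The two middle carbons leave as ethylene, `[CH2:6]=[CH2:8]`. The four reacting atoms are all carbons: C9, C8, C6 and C7.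

Now path 2. Its reaction is `N[CH2:9]CC[CH:7]=[O:4]>>N[CH:9]1CC[CH:7]1[OH:4]`. C9-C7 forms here too. C9-H9 breaks. O4-H9 forms. C7-O4 drops to a single bond. That makes two bonds formed and one broken. The product is `N[CH:9]1CC[CH:7]1[OH:4]`, with a ring of four carbons as drawn. The amino group stays on C9, and C7 now carries a hydroxyl group. The four reacting atoms here are C9, C7, O4 and H9.

The forecaster reasoned that path 1 would have no pi system to relay electrons. It reasoned that the amino and carbonyl groups would stand aside as spectators there. It thought that two sigma bonds would have to go largely before the new one was well formed. The forecaster thought that path 2 would break a single sigma bond, a carbon-hydrogen bond that it mistakenly took to be weaker than a carbon-carbon bond, though the carbon-carbon bonds here are the weaker ones. It argued that the nitrogen lone pair would support C9 as the hydrogen departed. The forecaster judged that the carbonyl oxygen would be a good hydrogen acceptor. The forecaster expected that path 2 would have the lower barrier. It also guessed how wide the gap would be.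

Energies are given in electronic energy at ωB97M-V/def2-TZVP//B3LYP-D3(BJ)/def2-SVP in the gas phase, unless something else is named, and a barrier is counted from the minimum at the reactant end of the path. On the order of the two barriers, the blind forecast that path 2 would have the lower barrier holds: the barrier in electronic energy above the minimum at the reactant end of the path at ωB97M-V/def2-TZVP//B3LYP-D3(BJ)/def2-SVP in the gas phase on path 2, 87.3 kcal/mol, is lower than that on path 1, 93.5 kcal/mol. The blind forecast of 15.0 kcal/mol for the gap by which path 2 would lie below the other, both barriers taken in electronic energy above the minimum at the reactant end of the path at ωB97M-V/def2-TZVP//B3LYP-D3(BJ)/def2-SVP in the gas phase, came out 8.8 kcal/mol too large.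

I set the pair side by side and commit: path 2 is favoured over path 1, of the paths computed, and the barrier in electronic energy above the minimum at the reactant end of the path at ωB97M-V/def2-TZVP//B3LYP-D3(BJ)/def2-SVP in the gas phase of path 2 lies 6.2 kcal/mol below that of path 1. What about the far ends of the two paths? The reaction energy in electronic energy between the minima at the two ends of the path at ωB97M-V/def2-TZVP//B3LYP-D3(BJ)/def2-SVP in the gas phase on path 2, 11.8 kcal/mol, is lower than that on path 1, 23.8 kcal/mol.

Next I walk to each saddle point. Charges are IAO charges and bond orders are Wiberg bond orders in the IAO basis, at B3LYP-D3(BJ)/def2-SVP. The optimised structure on path 1 has lengths of 1.92 Å for C9-C7 and 2.29 Å for C9-C8 and 1.69 Å for C6-C7 at the transition state of path 1. How far has each bond come? At the transition state of path 1, C9-C7 is further along than C6-C7, and at the transition state of path 1, C6-C7 is less advanced than C9-C8. The forecaster's guess that both sigma bonds would largely go before the new one was well formed does not hold for C6-C7.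

I turn to path 2. Here I find lengths of 1.99 Å for C9-C7 and 1.31 Å for O4-H9 and 1.53 Å for C9-H9 at the transition state of path 2. I ask the same thing of these bonds. At the transition state of path 2, C9-C7 is less advanced than C9-H9, and at the transition state of path 2, O4-H9 is less advanced than C9-H9. Where do the saddle points sit along their paths? The transition state is central in both paths.

Both paths share one new bond, so I compare it directly. C9-C7 at the transition state of path 1, 1.92 Å, is shorter than that bond at the transition state of path 2, 1.99 Å.

Now the two carbons of that bond. C9 carries the amino group. The charge on C9 at the transition state of path 2, -0.11 e, is more positive than that at the transition state of path 1, -0.20 e. C7 is the aldehyde carbon of the chain. The charge on C7 at the transition state of path 1, 0.22 e, is more positive than that at the transition state of path 2, 0.14 e. Does the charge on C7 go along with the barrier here?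

In this pair the lower barrier in electronic energy above the minimum at the reactant end of the path at ωB97M-V/def2-TZVP//B3LYP-D3(BJ)/def2-SVP in the gas phase goes with the less positive charge on C7 at the transition state.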